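The forecaster could see the structures, the bonds that change, the level, the medium and what was asked, but no number of the calculation. The reaction as drawn is `[N:2](CC1CCCCC1)([C@H](c1c[nH]cn1)CC(=O)O)Cc1nc[nH]n1.[CH3:5][Br:9]>>O=C(O)C[C@@H](c1c[nH]cn1)[N@@+:2](Cc1nc[nH]n1)(CC1CCCCC1)[CH3:5].[Br-:9]`. The drawing shows a displacement of halide from an alkyl halide by a tertiary amine. In the substrate, N2 bears three carbon groups: a branched carbon carrying an imidazole ring and an acid side chain, a triazolylmethyl arm and a cyclohexylmethyl arm. In the bromomethane, the methyl carbon C5 is bonded to Br9. N2-C5 forms and C5-Br9 breaks. The products are an ammonium ion with a positive formal charge on N2 and a bromide anion.

The forecaster reasoned that two neutral molecules forming an ion pair would pay for the separation of charge. It thought that the three alkyl-type groups would make N2 a good donor. The forecaster expected the groups around N2 to hinder the approach, though at a methyl carbon that cost should be modest. The forecaster judged the ring nitrogen-hydrogen groups and the acid hydrogen to be the main feature, expecting them to stabilize the departing bromide if they could reach it. The forecaster concluded that the barrier should lie under that of a simple trialkylamine with bromomethane. For the geometry, C5-Br9 was expected to be stretched well beyond its normal length. The forecaster also expected N2-C5 to be clearly longer than a finished bond, with the groups on N2 keeping it from being shorter.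

The source of both geometries and energies is a neural network potential, OrbMol v2. Energies are gas-phase electronic energy, measured from the separate molecules, unless said otherwise. For this step the calculation arrives at a barrier of 22.3 kcal/mol. The blind guess of 14.0 kcal/mol for the barrier lies 8.3 kcal/mol under the calculated value. The path was followed from one starting conformer.

The structure of the saddle point comes next. GFN2-xTB provided charges and Wiberg bond orders. The two changing bonds there have a bond order of 0.39 for N2-C5 in the transition structure and a bond order of 0.55 for C5-Br9. As for the two partners, the substrate has given up charge at the transition state, and the bromomethane has taken up charge at the transition state.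

Now the bond to bromine. The optimised structures have C5-Br9 of length 1.94 Å at the path's start and C5-Br9 measuring 2.48 Å in the transition state. The guess of 2.48 Å for C5-Br9 is exactly the calculated value. The bond to nitrogen is the remaining length. Here the computed geometries show N2-C5 at 1.50 Å at the product end and N2-C5 measuring 1.99 Å at the transition state. The guess of 2.08 Å for N2-C5 is 0.09 Å longer than the calculated value. The potential aims to copy ωB97M-V/def2-TZVPD.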